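`C[C:8](=O)[CH2:5][C:6](=O)[O:3]O`

What happens to this fragmentation when the methyl group on C8 is replaced by an amino group?

Let us begin with what the drawings show. The methyl member is `C[C:8](=O)[CH2:5][C:6](=O)[O:3]O` and the amino member is `N[C:8](=O)[CH2:5][C:6](=O)[O:3]O`. In each, C6 is a carbonyl carbon bearing O3, and O3 carries a hydroxyl group. C5 is a methylene group joining C6 to C8, and C8 is a second carbonyl carbon. C8 also holds the group that varies. In the step, C8-O3 forms, C5-C8 and C6-O3 break, and C5-C6 rises to a double bond. One product is `C=C=O` in both members, and the other keeps the varied group on C8: `CC(=O)OO` or `NC(=O)OO`. The varied group thus sits on an atom that gains one bond and loses another.

What would one look for from the structures alone? One would expect the approach of O3 to C8 to be the key event, with C8 bending toward a tetrahedral shape. The forecaster reasoned that a carbon bearing the methyl group would accept O3 willingly and would have nothing to sacrifice when it bends. The forecaster thought that the carbon bearing the amino group would be a poor acceptor, since the nitrogen lone pair would be shared with the carbonyl. It argued that bending this carbon out of plane would cost that sharing. The forecaster judged that C5-C8 should also be less willing to give up its electrons to the forming double bond. The forecaster expected the methyl member to have the lower barrier and guessed a size for the gap.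

Energies are given in electronic energy at ωB97M-V/def2-TZVP//B3LYP-D3(BJ)/def2-SVP in the gas phase, unless something else is named, and a barrier is counted from the minimum at the reactant end of the path. The blind forecast that the methyl member would have the lower barrier holds: the barrier in electronic energy above the minimum at the reactant end of the path at ωB97M-V/def2-TZVP//B3LYP-D3(BJ)/def2-SVP in the gas phase for the methyl member, 60.7 kcal/mol, is lower than that for the amino member, 72.6 kcal/mol. Turning to the size of the gap, the blind forecast of 3.0 kcal/mol for the gap by which the methyl member would lie below the other, both barriers taken in electronic energy above the minimum at the reactant end of the path at ωB97M-V/def2-TZVP//B3LYP-D3(BJ)/def2-SVP in the gas phase, came out 8.9 kcal/mol too small. From the methyl group to the amino group on C8, the barrier in electronic energy above the minimum at the reactant end of the path at ωB97M-V/def2-TZVP//B3LYP-D3(BJ)/def2-SVP in the gas phase of the amino member lies 11.9 kcal/mol above that of the methyl member.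

Now look at each transition state. For what follows, the bond orders are of Wiberg's kind, in the IAO basis and the charges are IAO charges, at B3LYP-D3(BJ)/def2-SVP. Begin with C8-O3, the new bond at the atom that carries the group. The two members are about the same in the C8-O3 distance and the charge on C6, all at the transition state. The next bond to ask about is C5-C8, the one that breaks at that same atom. C5-C8 at the transition state of the methyl member, 1.94 Å, is longer than that bond at the transition state of the amino member, 1.81 Å. Then comes C6-O3, the bond that breaks at the other carbonyl carbon. C6-O3 at the transition state of the methyl member, 1.93 Å, is shorter than that bond at the transition state of the amino member, 2.12 Å.

Each member can also be read on its own. At the transition state of the methyl member, C6-O3 is further along than C5-C8. At the transition state of the amino member, C6-O3 is further along than C8-O3, and at the transition state of the amino member, C8-O3 is further along than C5-C8.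

Charges come next, beginning at the atom with the varied group. On C8, the charge on C8 at the transition state of the methyl member, 0.46 e, is more negative than that at the transition state of the amino member, 0.52 e. At C5, the charge on C5 at the transition state of the amino member, -0.40 e, is more positive than that at the transition state of the methyl member, -0.45 e, and at O3, the charge on O3 at the transition state of the amino member, -0.30 e, is more negative than that at the transition state of the methyl member, -0.24 e.

As for position on the path, the transition state is central in both members. Where the step ends, the reaction energy in electronic energy between the minima at the two ends of the path at ωB97M-V/def2-TZVP//B3LYP-D3(BJ)/def2-SVP in the gas phase for the amino member, 24.6 kcal/mol, is higher than that for the methyl member, 18.1 kcal/mol.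

Does the barrier go along with the C6-O3 distance at the transition state in these two members?

In this pair the lower barrier in electronic energy above the minimum at the reactant end of the path at ωB97M-V/def2-TZVP//B3LYP-D3(BJ)/def2-SVP in the gas phase goes with the shorter C6-O3 distance at the transition state.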